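`CC(C)[C:3](=O)[C@:8]1(C)[CH:4]=[CH:6][CH:5]=[CH:1]1`

The question is how high the barrier of this step is, and how its number varies with the way the calculation is set up. In the reactant, the ring carbon C8 carries a methyl group and an isobutyryl group, which is bound through its carbonyl carbon C3. The ring neighbours of C8 are C4 and C1, and each of them bears a single hydrogen. The step is `CC(C)[C:3](=O)[C@:8]1(C)[CH:4]=[CH:6][CH:5]=[CH:1]1>>CC(C)[C:3](=O)[C@H:4]1[C:8](C)=[CH:1][CH:5]=[CH:6]1`. As drawn, C3-C4 forms and C3-C8 breaks. C8-C1 rises to a double bond and C4-C6 drops to a single bond, while C6-C5 rises to a double bond and C5-C1 drops to a single bond. The step drawn here, read from left to right, is a [1,5]-sigmatropic shift of an acyl group around a cyclopentadiene ring.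

From these structures the forecaster expected an acyl group to move readily around the ring. It reasoned that the carbonyl at C3 could accept electron density from the diene at the saddle point. The forecaster thought that loosening C3-C8 would relieve the pressure on the quaternary carbon C8. For the two ends of the step, the forecaster expected a gain from placing the methyl group on a doubly bonded ring carbon. It reasoned that the methyl group could donate into the diene there. It also expected some relief when a quaternary carbon gives way to a tertiary one. The forecaster concluded that the shift should run downhill.

Unless something else is named, an energy here is an electronic energy at ωB97M-V/def2-TZVP on geometries from B3LYP-D3(BJ)/def2-SVP in the gas phase, and a barrier is counted from the reactant at its lowest located minimum. The calculation gives a barrier of 21.1 kcal/mol in electronic energy above the reactant at its lowest located minimum at ωB97M-V/def2-TZVP//B3LYP-D3(BJ)/def2-SVP in the gas phase. The blind forecast of 22.0 kcal/mol for the barrier in electronic energy above the reactant at its lowest located minimum at ωB97M-V/def2-TZVP//B3LYP-D3(BJ)/def2-SVP in the gas phase came out 0.9 kcal/mol too high, which counts as a hit.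

The same structures can be passed through other functionals and basis sets: keeping the structures of the saddle point and of the minima on both sides as B3LYP-D3(BJ)/def2-SVP gave them, the barrier in electronic energy above the reactant at its lowest located minimum in the gas phase is 18.4 kcal/mol at B3LYP-D3(BJ)/def2-SVP, 18.7 kcal/mol at B3LYP-D3(BJ)/def2-TZVP, 19.3 kcal/mol at M06-2X/def2-TZVP, 20.8 kcal/mol at ωB97X-D/6-311+G(d,p) and 21.1 kcal/mol at ωB97M-V/def2-TZVP. Taken one at a time, going from B3LYP-D3(BJ)/def2-SVP to B3LYP-D3(BJ)/def2-TZVP//B3LYP-D3(BJ)/def2-SVP, in electronic energy in the gas phase, moves the barrier, counted from the reactant at its lowest located minimum, by 0.3 kcal/mol, which counts as about the same. Likewise, going from B3LYP-D3(BJ)/def2-SVP to M06-2X/def2-TZVP//B3LYP-D3(BJ)/def2-SVP, in electronic energy in the gas phase, moves the barrier, counted from the reactant at its lowest located minimum, by 0.9 kcal/mol, which counts as about the same. Next, going from B3LYP-D3(BJ)/def2-SVP to ωB97X-D/6-311+G(d,p)//B3LYP-D3(BJ)/def2-SVP, in electronic energy in the gas phase, raises the barrier, counted from the reactant at its lowest located minimum, by 2.5 kcal/mol.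

Solvent comes last. Going from the gas phase to a conductor-like polarizable continuum model of acetonitrile at B3LYP-D3(BJ)/def2-SVP, in electronic energy, moves the barrier, counted from the reactant at its lowest located minimum, by 0.8 kcal/mol, which counts as about the same. The second model of this solvent is the next case: going from the gas phase to the SMD (solvation model based on density) continuum model of acetonitrile at B3LYP-D3(BJ)/def2-SVP, in electronic energy, moves the barrier, counted from the reactant at its lowest located minimum, by 0.6 kcal/mol, which counts as about the same. Turning to toluene, going from the gas phase to a conductor-like polarizable continuum model of toluene at B3LYP-D3(BJ)/def2-SVP, in electronic energy, moves the barrier, counted from the reactant at its lowest located minimum, by 0.5 kcal/mol, which counts as about the same. Its second model completes the series: going from the gas phase to the SMD (solvation model based on density) continuum model of toluene at B3LYP-D3(BJ)/def2-SVP, in electronic energy, moves the barrier, counted from the reactant at its lowest located minimum, by 0.2 kcal/mol, which counts as about the same.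

What remains is where the step leads. The path ends with a reaction energy of -2.0 kcal/mol in electronic energy between the minima at the two ends of the path at ωB97M-V/def2-TZVP//B3LYP-D3(BJ)/def2-SVP in the gas phase. The same step has a reaction energy of -2.7 kcal/mol in electronic energy between the minima at the two ends of the path at B3LYP-D3(BJ)/def2-SVP in the gas phase. Its two sides show a reaction energy of -2.0 kcal/mol in electronic energy between the separate, relaxed molecules of the two sides at ωB97M-V/def2-TZVP//B3LYP-D3(BJ)/def2-SVP in the gas phase. The blind forecast of -4.0 kcal/mol for the reaction energy in electronic energy between the separate, relaxed molecules of the two sides at ωB97M-V/def2-TZVP//B3LYP-D3(BJ)/def2-SVP in the gas phase came out 2.0 kcal/mol too low, which counts as a hit.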